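The drawn structures already show where the two partners differ at their reacting ends. In `C[C:4]#[N+:7][CH2-:8]` a methyl group sits on C4, N7 carries the formal positive charge, and C8 is a methylene end with the formal negative charge. In `c1ccc(S[CH:5]=[CH2:2])cc1` a phenylthio group sits on C5 through its sulfur, while C2, the other carbon of the double bond, bears hydrogens alone. C4 and C5 are thus the substituted carbons, and C8 and C2 the unsubstituted ones.

Two carbon-carbon bonds must form, and two pairings are open. The substituted carbon at substituted carbon path joins the two substituted carbons, as drawn in `C[C:4]#[N+:7][CH2-:8].c1ccc(S[CH:5]=[CH2:2])cc1>>C[C:4]1=[N:7][CH2:8][CH2:2][C@H:5]1Sc1ccccc1`: C4-C5 forms and C8-C2 forms, and in `CC1=NCC[C@H]1Sc1ccccc1` the sulfur group stands on the ring carbon beside the imine carbon. The substituted carbon at unsubstituted carbon path joins each substituted carbon to an unsubstituted one, as drawn in `C[C:4]#[N+:7][CH2-:8].c1ccc(S[CH:5]=[CH2:2])cc1>>C[C:4]1=[N:7][CH2:8][C@H:5](Sc2ccccc2)[CH2:2]1`: C4-C2 forms and C8-C5 forms, and in `C[C:4]1=[N:7][CH2:8][C@H:5](Sc2ccccc2)[CH2:2]1` the sulfur group stands on C5, between C8 and C2. Both products are five-membered rings with one nitrogen and a carbon-nitrogen double bond, and they differ only in where the sulfur group sits. On either path C5-C2 drops to a single bond and C4-N7 drops to a double bond.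

The forecaster reasoned that both partners would be electron-rich and that the filled orbital of the dipole would meet the empty orbital of the alkene. The forecaster thought that the filled orbital would sit chiefly on C8 (probably a mistake, since in a simple nitrile ylide it is usually larger on the nitrile carbon, here C4) and that the empty orbital would sit chiefly on C5. That pairing should leave C4 to bond with the bare C2. The methyl group on C4 should also suit that bare carbon, and the other pairing should bring C4 against the carbon with the sulfur group. The forecaster expected that the substituted carbon at unsubstituted carbon path would have the lower barrier.

The level here is ωB97M-V/def2-TZVP//B3LYP-D3(BJ)/def2-SVP in the gas phase and the kind of energy electronic energy, save where another is named; a barrier is measured from the separated molecules. The blind forecast that the substituted carbon at unsubstituted carbon path would have the lower barrier does not hold: the barrier in electronic energy above the separated molecules at ωB97M-V/def2-TZVP//B3LYP-D3(BJ)/def2-SVP in the gas phase on the substituted carbon at substituted carbon path, 3.4 kcal/mol, and that on the substituted carbon at unsubstituted carbon path, 3.6 kcal/mol, are about the same.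

Each path now goes to its saddle point, where the two forming bonds can be set side by side. Bond orders are Wiberg bond orders in the IAO basis, at B3LYP-D3(BJ)/def2-SVP. For the pairing of the two substituted carbons, the optimised structure has 2.47 Å for C4-C5 and 2.49 Å for C8-C2 at the transition state of the substituted carbon at substituted carbon path. C8-C2 and C4-C5 are about equally far along at the transition state of the substituted carbon at substituted carbon path. Turning to the other pairing, C8-C5 at the transition state of the substituted carbon at unsubstituted carbon path, 2.64 Å, is longer than C4-C2, 2.37 Å. Along the reaction coordinate, the transition state is early in both paths. The two paths are about the same in the mean share of their change in bond order that the two forming bonds have made and the synchronicity, all at the transition state.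

The two barriers share one zero, and the gap between them can be stated directly: the barrier in electronic energy above the separated molecules at ωB97M-V/def2-TZVP//B3LYP-D3(BJ)/def2-SVP in the gas phase of the substituted carbon at unsubstituted carbon path and that of the substituted carbon at substituted carbon path lie 0.2 kcal/mol apart, which counts as about the same. The substituted carbon at substituted carbon path and the substituted carbon at unsubstituted carbon path lie too close to name a winner. Beyond the saddle points lie the two cyclic imines, and for these the reaction energy in electronic energy between the separate, relaxed molecules of the two sides at ωB97M-V/def2-TZVP//B3LYP-D3(BJ)/def2-SVP in the gas phase on the substituted carbon at unsubstituted carbon path, -78.9 kcal/mol, is higher than that on the substituted carbon at substituted carbon path, -80.0 kcal/mol. At the geometry's own level, the barrier in electronic energy above the separated molecules at B3LYP-D3(BJ)/def2-SVP in the gas phase on the substituted carbon at substituted carbon path, 0.4 kcal/mol, and that on the substituted carbon at unsubstituted carbon path, 0.8 kcal/mol, are about the same.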